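Read what is drawn, and take nothing else on trust: `[CH3:5][OH:7].C/[N:6]=[CH:8]/CC1CCC1>>[CH2:5]=[O:7].C[NH:6][CH2:8]CC1CCC1`. On C5 sit three hydrogens, H5 among them, and the hydroxyl oxygen O7, which carries H7. C8 carries one hydrogen and a cyclobutylmethyl group, and it is double-bonded to N6, which carries a methyl group. As drawn, from left to right, this step is an uncatalysed transfer of two hydrogens from an alcohol to an imine. H5 must leave C5 for C8, so H5-C5 breaks and H5-C8 forms. H7 must leave O7 for N6, so O7-H7 breaks and H7-N6 forms. C5-O7 rises to a double bond, and C8-N6 drops to a single bond.

What would one expect from that alone? The forecaster reasoned that H7 would move as a proton and H5 as a hydride. It reasoned that O7, H7, N6, C8, H5 and C5 would form one cyclic arrangement with both hydrogens in flight. The forecaster expected the proton to slide across with little resistance. The forecaster judged the hydride motion to be the hard part, since C8 would be a weak acceptor and C5 a poor donor. The forecaster concluded that this motion would be the rate-limiting one and would fix the barrier. The forecaster expected H7-N6 to change before O7-H7. It expected the transition state to sit near the middle of the path. It also expected one stage, with a single continuous descent on either side.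

What does the calculation say? Unless something else is named, an energy here is an electronic energy at B3LYP-D3(BJ)/def2-SVP in the gas phase, and a barrier is counted from the complex of the two partners. By bond order is meant the Wiberg bond order in the IAO basis, by charge the IAO charge.

Which atoms hold H7 and H5 at the first point to check? In the calculation, at 26% of the stretch of the path in which the bonds change the electronic energy at B3LYP-D3(BJ)/def2-SVP in the gas phase is 25.5 kcal/mol above the complex of the two partners, with H5-C8 at 1.71 Å (bond order 0.13), H7-N6 at 1.38 Å (0.30), H5-C5 at 1.15 Å (0.82), O7-H7 at 1.09 Å (0.59).

Where does the transition state lie? The transition state lies at 44% of the stretch of the path in which the bonds change. The blind forecast that the transition state would be central holds: judged by how far the bond changes have come at the transition state, 51% on average (under 40% early, over 60% late), the transition state is central; the per cent of the stretch says where it lies on the way, which is another measure.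

How do O7-H7 and H7-N6 compare at that transition state? At the transition state, O7-H7 and H7-N6 are about equally far along. For their sequence along the path, the blind forecast that H7-N6 would change before O7-H7 along the path stays open: the calculation does not settle it. And H5-C5 against H5-C8? H5-C5 and H5-C8 are about equally far along at the transition state.

How high is this transition state? The calculation gives a barrier of 39.2 kcal/mol in electronic energy above the complex of the two partners at ωB97M-V/def2-TZVP//B3LYP-D3(BJ)/def2-SVP in the gas phase. Beside it stands a barrier of 33.8 kcal/mol in electronic energy above the complex of the two partners at B3LYP-D3(BJ)/def2-SVP in the gas phase. The blind forecast of 45.0 kcal/mol for the barrier in electronic energy above the complex of the two partners at B3LYP-D3(BJ)/def2-SVP in the gas phase came out 11.2 kcal/mol too high.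

What remains of H5-C5 and O7-H7 further on? On the computed path, at 76% of the stretch of the path in which the bonds change the electronic energy at B3LYP-D3(BJ)/def2-SVP in the gas phase is 19.9 kcal/mol above the complex of the two partners, with H5-C8 at 1.15 Å (bond order 0.79), H7-N6 at 1.02 Å (0.82), H5-C5 at 1.71 Å (0.13), O7-H7 at 1.68 Å (0.08). The point at 76% of that stretch is not the path's end: its energy stands 11.3 kcal/mol above the minimum at the product end of the path. The step has a reaction energy in electronic energy between the minima at the two ends of the path at B3LYP-D3(BJ)/def2-SVP in the gas phase that comes to 8.6 kcal/mol.

How many stages does the path have? The blind forecast that the path would run in one stage holds: the path has a single stage.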